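Start with what is drawn. In `C=CC[N+:4](=[CH2:2])[O-:9]` the nitrogen N4 carries an allyl group and is double-bonded to C2, C2 carries two hydrogens, and O9 is bonded to N4 and bears the negative charge. In `CCO[C:8]#[CH:3]` the triple bond runs between C8 and C3; C8 carries the ethoxy group through its oxygen, and C3 carries one hydrogen. The allyl group keeps its own double bond on both sides of the reaction and stands outside the bonds that change. The two ends of the nitrone are C2 and O9, and the two ends of the triple bond are different from each other: one has the ethoxy group, the other a hydrogen.

That gives a fork, with two ways to join the ends. On the substituted carbon at oxygen path, C2-C3 and O9-C8 are the new bonds: `C=CC[N+:4](=[CH2:2])[O-:9].CCO[C:8]#[CH:3]>>C=CC[N:4]1[CH2:2][CH:3]=[C:8](OCC)[O:9]1`. On the substituted carbon at carbon path, C2-C8 and O9-C3 are the new bonds: `C=CC[N+:4](=[CH2:2])[O-:9].CCO[C:8]#[CH:3]>>C=CC[N:4]1[CH2:2][C:8](OCC)=[CH:3][O:9]1`. Each path forms two bonds and closes a five-membered ring made of C2, N4, O9 and the two alkyne carbons. C2-N4 drops to a single bond and C3-C8 to a double bond on both. The products differ in where the ethoxy group ends up: in `C=CC[N:4]1[CH2:2][CH:3]=[C:8](OCC)[O:9]1` C8 carries the ring oxygen O9 as well as the ethoxy group, and in `C=CC[N:4]1[CH2:2][C:8](OCC)=[CH:3][O:9]1` C8 is bonded to C2 while C3 is bonded to O9.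

The forecaster reasoned that the ethoxy group would push electron density onto C3 and leave C8 electrophilic. It reasoned that C2 would be the electrophilic end of the nitrone and O9 the nucleophilic end. The forecaster expected that the polarities would match in a pairing of C3 with C2 and O9 with C8. The forecaster thought that the other path would force C2 onto the ethoxy-bearing carbon in a mismatch of polarities. The forecaster expected that the substituted carbon at oxygen path would have the lower barrier. The forecaster judged that the strong polarization of the alkyne should separate the two barriers.

The level is ωB97M-V/def2-TZVP//B3LYP-D3(BJ)/def2-SVP in the gas phase and the energies are given in electronic energy, unless something else is named; a barrier is counted from the separated molecules. The blind forecast that the substituted carbon at oxygen path would have the lower barrier holds: the barrier in electronic energy above the separated molecules at ωB97M-V/def2-TZVP//B3LYP-D3(BJ)/def2-SVP in the gas phase on the substituted carbon at oxygen path, 9.9 kcal/mol, is lower than that on the substituted carbon at carbon path, 13.2 kcal/mol. As for the size of the gap, the blind forecast of 4.0 kcal/mol for the gap by which the substituted carbon at oxygen path would lie below the other, both barriers taken in electronic energy above the separated molecules at ωB97M-V/def2-TZVP//B3LYP-D3(BJ)/def2-SVP in the gas phase, came out 0.7 kcal/mol too large, which counts as a hit.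

The substituted carbon at oxygen path is favoured over the substituted carbon at carbon path, of the paths computed, and in numbers the barrier in electronic energy above the separated molecules at ωB97M-V/def2-TZVP//B3LYP-D3(BJ)/def2-SVP in the gas phase of the substituted carbon at oxygen path lies 3.3 kcal/mol below that of the substituted carbon at carbon path. Beside the barriers stand the two product sides: the reaction energy in electronic energy between the separate, relaxed molecules of the two sides at ωB97M-V/def2-TZVP//B3LYP-D3(BJ)/def2-SVP in the gas phase on the substituted carbon at carbon path, -55.5 kcal/mol, is higher than that on the substituted carbon at oxygen path, -60.8 kcal/mol. For a second reading of the same two saddle points, the barrier in electronic energy above the separated molecules at B3LYP-D3(BJ)/def2-SVP in the gas phase on the substituted carbon at oxygen path, 4.3 kcal/mol, is lower than that on the substituted carbon at carbon path, 8.4 kcal/mol.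

Now the saddle points themselves, each a ring of five reacting atoms. The charges are IAO charges and the bond orders are of Wiberg's kind, in the IAO basis, at B3LYP-D3(BJ)/def2-SVP. The transition state is early in both paths. Take the forming bonds of the substituted carbon at oxygen path: C2-C3 stands at 33% of its change in bond order at the transition state of the substituted carbon at oxygen path, and O9-C8 stands at 22% of its change in bond order. The alkyne carbons on that path carry charges too: the optimised structure has C3 with a charge of -0.36 e and C8 with a charge of 0.18 e. Over on the substituted carbon at carbon path, C2-C8 stands at 34% of its change in bond order at the transition state of the substituted carbon at carbon path, and O9-C3 stands at 26% of its change in bond order. The alkyne carbons there show C3 with a charge of -0.29 e and C8 with a charge of 0.10 e.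

The nitrone ends come next, across the two paths. The charge on C2 at the transition state of the substituted carbon at oxygen path, -0.17 e, is more positive than that at the transition state of the substituted carbon at carbon path, -0.20 e. On the oxygen end, the charge on O9 at the transition state of the substituted carbon at carbon path, -0.43 e, is more positive than that at the transition state of the substituted carbon at oxygen path, -0.50 e.

Does the charge on O9 at the transition state go along with the barrier in this pair?

In this pair the lower barrier in electronic energy above the separated molecules at ωB97M-V/def2-TZVP//B3LYP-D3(BJ)/def2-SVP in the gas phase goes with the more negative charge on O9 at the transition state.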